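`C[C:4]1=[CH:5][CH:9]=[CH:2]C1.O=C[C:7](Cl)=[CH2:8]`

In both reactions a chlorine and an aldehyde group sit on C7 of the dienophile `[CH2:8]=[C:7](Cl)C=O`, and C8 beside it is a plain methylene end. The one group that changes sits on C4 of the five-membered diene: a methyl group in `C[C:4]1=[CH:5][CH:9]=[CH:2]C1`, a chlorine in `ClC1=CC=CC1`.

Where does that group stand relative to the reacting atoms? Two bonds form, C4-C8 and C2-C7, so it stands on an atom that gains a bond. C5-C9 rises to a double bond. C4-C5, C9-C2 and C8-C7 each drops to a single bond. In both members the reacting atoms form a ring of six atoms, endo, with the aldehyde's carbonyl group s-cis to the C8-C7 double bond.

What should the swap on C4 do? The forecaster reasoned that C4 would not be the site of the developing positive charge. It argued that the group would act through the donor ability of the whole diene. The forecaster thought that a methyl group would make the diene a better donor toward the dienophile. It expected a chlorine on the same carbon to leave the diene a poorer donor. The forecaster concluded that the methyl member should have the lower barrier; it reasoned that the margin would reflect the electronic difference between a donating methyl and a mildly withdrawing chlorine.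

Energies are given in electronic energy at ωB97M-V/def2-TZVP//B3LYP-D3(BJ)/def2-SVP in the gas phase, unless something else is named, and a barrier is counted from the separated molecules. On the order of the two barriers, the blind forecast that the methyl member would have the lower barrier holds: the barrier in electronic energy above the separated molecules at ωB97M-V/def2-TZVP//B3LYP-D3(BJ)/def2-SVP in the gas phase for the chloro member, 12.1 kcal/mol, is higher than that for the methyl member, 11.0 kcal/mol. The blind forecast of 1.5 kcal/mol for the gap by which the methyl member would lie below the other, both barriers taken in electronic energy above the separated molecules at ωB97M-V/def2-TZVP//B3LYP-D3(BJ)/def2-SVP in the gas phase, came out 0.4 kcal/mol too large, which counts as a hit.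

What does the change on C4 do to the barrier? In the calculation, the barrier in electronic energy above the separated molecules at ωB97M-V/def2-TZVP//B3LYP-D3(BJ)/def2-SVP in the gas phase of the chloro member lies 1.1 kcal/mol above that of the methyl member.

What do the two transition states look like? Charges are IAO charges and bond orders are Wiberg bond orders in the IAO basis, at B3LYP-D3(BJ)/def2-SVP. The group stands on C4. The bond to ask about next is C4-C8, and with it C2-C7. At the transition state of the methyl member, C2-C7 is less advanced than C4-C8, and C4-C8 is further along than C2-C7 at the transition state of the chloro member. On the position along the path, the transition state is early in both members.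

How do the reacting atoms compare? Across the pair, the two members are about the same in the mean share of their change in bond order that the two forming bonds have made, the charge on C2, the charge on C8, the charge on C7 and the synchronicity, all at the transition state. On the carbon that carries the group, the charge on C4 at the transition state of the methyl member, 0.05 e, is more positive than that at the transition state of the chloro member, 0.02 e.

Where does the step end? In the products, `C[C@@:4]12[CH:5]=[CH:9][C@@H:2](C1)[C@:7](Cl)(C=O)[CH2:8]2` and `O=C[C@@:7]1(Cl)[CH2:8][C@@:4]2(Cl)[CH:5]=[CH:9][C@@H:2]1C2`, C4 and C7 each carry no hydrogen. For the two sides of the step, the reaction energy in electronic energy between the separate, relaxed molecules of the two sides at ωB97M-V/def2-TZVP//B3LYP-D3(BJ)/def2-SVP in the gas phase for the methyl member, -31.4 kcal/mol, and that for the chloro member, -32.3 kcal/mol, are about the same.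

One question remains: how do the barriers compare at the method of the geometries? For this last look, the barrier in electronic energy above the separated molecules at B3LYP-D3(BJ)/def2-SVP in the gas phase for the methyl member, 4.8 kcal/mol, and that for the chloro member, 5.5 kcal/mol, are about the same.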